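Bonds to make and break, read off the drawing `COC(=O)[c:10]1[n:7][n:3][cH:2][n:11][n:4]1.CS[C:6]#[C:5]C>>COC(=O)[C@:10]12[N:7]=[N:3][C@H:2]([N:11]=[N:4]1)[C:5](C)=[C:6]2SC`: C10-C6 and C2-C5 are the two to make, and no pair of bonded atoms on the left comes apart on the right.

The step drawn here, read from left to right, is a Diels-Alder reaction of an azine with an alkyne.

The azine is a six-membered ring of four nitrogens and two carbons, with the nitrogens in two adjacent pairs. Its two carbons, C10 and C2, stand opposite each other: C10 is bonded to N7 and N4, C2 to N3 and N11, and the nitrogen pairs are N7-N3 and N4-N11. C10 carries a methyl ester group, and C2 carries one hydrogen. The other partner is an open-chain alkyne whose triple bond is C6-C5. C6 carries a methylsulfanyl group, attached through sulfur, and C5 carries a methyl group. The new bond C10-C6 joins the ester-bearing ring carbon to the sulfur-bearing alkyne carbon, and the new bond C2-C5 joins the hydrogen-bearing ring carbon to the methyl-bearing alkyne carbon. C6-C5 is triple on the left and double on the right. C10-N7, C10-N4, N3-C2 and N11-C2 each drops to a single bond, while N7-N3 and N4-N11 each rises to a double bond. The product is a bicycle with C10 and C2 as its bridgeheads, linked by three two-atom bridges: N7-N3, N4-N11 and C6-C5. Both bridgeheads are drawn as stereocentres.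

The energies are electronic, in the gas phase; both levels are run on one set of geometries, from B3LYP-D3(BJ)/def2-SVP; reaction energies are differences between the separate, relaxed molecules of the two sides. This step's reaction energy reads -43.2 kcal/mol at B3LYP-D3(BJ)/def2-SVP and -37.1 kcal/mol at B3LYP-D3(BJ)/def2-TZVP; the shift is +6.1 kcal/mol. Within the class, over 182 counted steps, the median shift is +5.2 kcal/mol, with eight of ten between +4.1 kcal/mol and +6.1 kcal/mol; among those counted, this step lies at the upper end of that span. For a further step in this class, the estimate of the reaction energy at B3LYP-D3(BJ)/def2-TZVP is the value at B3LYP-D3(BJ)/def2-SVP plus 5.2 kcal/mol, with a margin of 1.1 kcal/mol (how far that span reaches from its median); that margin is on the change of level alone. Worked on this step, -43.2 kcal/mol plus 5.2 kcal/mol makes -38.0 kcal/mol, against -37.1 kcal/mol at B3LYP-D3(BJ)/def2-TZVP; the difference, 0.9 kcal/mol, is inside the margin; if the 5.2 kcal/mol is left out, the gap comes to 6.1 kcal/mol.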